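What sits on the reacting atoms of the two molecules? In `O[CH2:6][CH2:3][OH:4]`, C3 carries the hydroxyl oxygen O4 with its hydrogen H4, and its neighbour C6 carries a second hydroxyl group. In `[H]/[N:1]=[CH:9]\NO`, C9 is double-bonded to N1, which has one hydrogen, and C9 also bears a nitrogen with a hydroxyl group on it.

Which bonds must change? The reaction as drawn is `O[CH2:6][CH2:3][OH:4].[H]/[N:1]=[CH:9]\NO>>ON[CH:9]([NH2:1])[CH2:6]O.[O:4]=[CH2:3]`. Two bonds form, C6-C9 and H4-N1, and two break, C6-C3 and O4-H4. C3-O4 rises to a double bond, and C9-N1 drops to a single bond. The diol is split between its two carbons: C3 leaves with O4 in `[CH2:3]=[O:4]`, while C6, with its hydroxyl group, becomes bonded to C9 in `[NH2:1][CH:9]([CH2:6]O)NO`. H4 passes from O4 to N1.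

Where do the structures come from? The saddle point and the minima on both sides were optimised at B3LYP-D3(BJ)/def2-SVP in gas phase, and at the saddle point the reacting atoms form a ring of six atoms. Every other level is a single point on those geometries.

How far does the barrier differ at those other levels? Energies are given in electronic energy at B3LYP-D3(BJ)/def2-SVP in the gas phase, unless something else is named, and a barrier is counted from the separated molecules. For the first of the two single-point levels, in electronic energy in the gas phase, the change from B3LYP-D3(BJ)/def2-SVP to M06-2X/def2-TZVP//B3LYP-D3(BJ)/def2-SVP raises the barrier, counted from the separated molecules, by 12.4 kcal/mol. For the second, in electronic energy in the gas phase, the change from B3LYP-D3(BJ)/def2-SVP to ωB97M-V/def2-TZVP//B3LYP-D3(BJ)/def2-SVP raises the barrier, counted from the separated molecules, by 12.7 kcal/mol.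

How high, then, is the barrier itself at each level? Keeping the structures of the saddle point and of the minima on both sides as B3LYP-D3(BJ)/def2-SVP gave them, the barrier in electronic energy above the separated molecules in the gas phase is 50.0 kcal/mol at B3LYP-D3(BJ)/def2-SVP, 62.3 kcal/mol at M06-2X/def2-TZVP and 62.6 kcal/mol at ωB97M-V/def2-TZVP.

And what separates the two sides of the reaction once all the molecules stand apart? The calculation gives a reaction energy of 0.9 kcal/mol in electronic energy between the separate, relaxed molecules of the two sides at B3LYP-D3(BJ)/def2-SVP in the gas phase. Next comes a reaction energy of 3.3 kcal/mol in electronic energy between the separate, relaxed molecules of the two sides at M06-2X/def2-TZVP//B3LYP-D3(BJ)/def2-SVP in the gas phase. The remaining level has a reaction energy of 1.8 kcal/mol in electronic energy between the separate, relaxed molecules of the two sides at ωB97M-V/def2-TZVP//B3LYP-D3(BJ)/def2-SVP in the gas phase.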